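Let us begin with what the drawing gives us: `C/[CH:2]=[N+:5]1\CCC(=O)[N-:1]1.C[CH:7]=[O:3]>>C[C@@H:2]1[N:5]2CCC(=O)[N:1]2[O:3][C@H:7]1C`. On the left, C2 carries a methyl group and one hydrogen and is double-bonded to N5, which bears the formal positive charge. N1, bonded to N5, bears the formal negative charge and is joined to a carbonyl carbon, and both nitrogens belong to a five-membered ring. In the partner, C7 carries a methyl group and one hydrogen and is double-bonded to O3. Reading across to the right, two bonds form, C2-C7 and N1-O3, while C2-N5 drops to a single bond and C7-O3 drops to a single bond.

As drawn, from left to right, this step is a 1,3-dipolar cycloaddition of an azomethine imine to a carbonyl group. This way round is one of two ways in which these two partners could add; calculation alone does not settle which way such partners take in an experiment.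

We locate the exo saddle point and the minima on both sides at B3LYP-D3(BJ)/def2-SVP, and every other level here is a single point on those geometries. How high is the barrier, and how far does the number differ from level to level?

Before we write anything on the board, what follows is electronic energy at B3LYP-D3(BJ)/def2-SVP in the gas phase, with each barrier counted from the separated molecules, wherever nothing else is named. We start with a barrier that comes to 16.8 kcal/mol in electronic energy above the separated molecules at B3LYP-D3(BJ)/def2-SVP in the gas phase. Beside it goes a 12.1 kcal/mol reaction energy in electronic energy between the separate, relaxed molecules of the two sides at B3LYP-D3(BJ)/def2-SVP in the gas phase.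

What is the dispersion term worth on this saddle point? At B3LYP-D3(BJ)/def2-SVP, in electronic energy, the D3(BJ) dispersion term lowers the barrier, counted from the separated molecules, by 6.9 kcal/mol. Taking the term away, we write a barrier that comes to 23.7 kcal/mol in electronic energy above the separated molecules at B3LYP/def2-SVP//B3LYP-D3(BJ)/def2-SVP in the gas phase. Next to that stands a 19.2 kcal/mol reaction energy in electronic energy between the separate, relaxed molecules of the two sides at B3LYP/def2-SVP//B3LYP-D3(BJ)/def2-SVP in the gas phase.

Now we change the basis set and leave the term off, and the calculation has a barrier that comes to 22.5 kcal/mol in electronic energy above the separated molecules at B3LYP/6-31G(d)//B3LYP-D3(BJ)/def2-SVP in the gas phase. With it comes an 18.9 kcal/mol reaction energy in electronic energy between the separate, relaxed molecules of the two sides at B3LYP/6-31G(d)//B3LYP-D3(BJ)/def2-SVP in the gas phase. Set against B3LYP-D3(BJ)/def2-SVP, B3LYP/6-31G(d)//B3LYP-D3(BJ)/def2-SVP raises the barrier, counted from the separated molecules, by 5.7 kcal/mol; both barriers are in electronic energy in the gas phase.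

Putting the term back on that basis set, we find a barrier that comes to 15.6 kcal/mol in electronic energy above the separated molecules at B3LYP-D3(BJ)/6-31G(d)//B3LYP-D3(BJ)/def2-SVP in the gas phase. The other end of the step gives an 11.7 kcal/mol reaction energy in electronic energy between the separate, relaxed molecules of the two sides at B3LYP-D3(BJ)/6-31G(d)//B3LYP-D3(BJ)/def2-SVP in the gas phase. Set against B3LYP-D3(BJ)/def2-SVP, B3LYP-D3(BJ)/6-31G(d)//B3LYP-D3(BJ)/def2-SVP lowers the barrier, counted from the separated molecules, by 1.2 kcal/mol; both barriers are in electronic energy in the gas phase.

What about a third basis set, with the term kept on? There we have a barrier that comes to 21.7 kcal/mol in electronic energy above the separated molecules at B3LYP-D3(BJ)/def2-TZVP//B3LYP-D3(BJ)/def2-SVP in the gas phase. Alongside it we note a 19.1 kcal/mol reaction energy in electronic energy between the separate, relaxed molecules of the two sides at B3LYP-D3(BJ)/def2-TZVP//B3LYP-D3(BJ)/def2-SVP in the gas phase. Set against B3LYP-D3(BJ)/def2-SVP, B3LYP-D3(BJ)/def2-TZVP//B3LYP-D3(BJ)/def2-SVP raises the barrier, counted from the separated molecules, by 4.9 kcal/mol; both barriers are in electronic energy in the gas phase.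

The last level on our list brings a new functional and a new basis set at once, and the calculation arrives at a barrier that comes to 20.5 kcal/mol in electronic energy above the separated molecules at M06-2X/6-311+G(d,p)//B3LYP-D3(BJ)/def2-SVP in the gas phase. Under it we write a 9.6 kcal/mol reaction energy in electronic energy between the separate, relaxed molecules of the two sides at M06-2X/6-311+G(d,p)//B3LYP-D3(BJ)/def2-SVP in the gas phase. Set against B3LYP-D3(BJ)/def2-SVP, M06-2X/6-311+G(d,p)//B3LYP-D3(BJ)/def2-SVP raises the barrier, counted from the separated molecules, by 3.7 kcal/mol; both barriers are in electronic energy in the gas phase.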